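In `CN(C)C(=O)[C:11]1=[CH:9][C@@H:6]2[CH:5]=[C:1](C)[C@H:4]1[O:2][C:3]2=O>>CN(C)C(=O)[c:11]1[cH:4][c:1](C)[cH:5][cH:6][cH:9]1.O=[C:3]=[O:2]`, two bonds have to break, C6-C3 and C4-O2, and the drawing has none that forms. C4 and C6 are the bridgeheads of the bicycle, and O2 and C3 form the bridge between them, with the carbonyl oxygen on C3. In the carbon dioxide that leaves, O2-C3 rises to a double bond. The carbon ring remains, with the methyl group on C1 and the dimethylamide group on C11, and it ends as a benzene ring.

As drawn, from left to right, this step is a retro-Diels-Alder loss of carbon dioxide from the bicyclic adduct of a 2-pyrone and an alkyne.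

The saddle point of this step and the minima on both sides were optimised at B3LYP-D3(BJ)/def2-SVP in the gas phase. How high is the barrier at that level, and what is the reaction energy? Unless something else is named, an energy here is an electronic energy at B3LYP-D3(BJ)/def2-SVP in the gas phase, and a barrier is counted from the reactant at its lowest located minimum. The calculation finds a barrier in electronic energy above the reactant at its lowest located minimum at B3LYP-D3(BJ)/def2-SVP in the gas phase that comes to 16.4 kcal/mol. For the two sides, the step has a reaction energy in electronic energy between the separate, relaxed molecules of the two sides at B3LYP-D3(BJ)/def2-SVP in the gas phase that comes to -43.3 kcal/mol.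

What do other levels give for these two quantities?

The first level to ask about keeps the basis set: what does B3LYP/def2-SVP give? The saddle point comes out with a barrier in electronic energy above the reactant at its lowest located minimum at B3LYP/def2-SVP//B3LYP-D3(BJ)/def2-SVP in the gas phase that comes to 17.0 kcal/mol. The two sides are separated by a reaction energy in electronic energy between the separate, relaxed molecules of the two sides at B3LYP/def2-SVP//B3LYP-D3(BJ)/def2-SVP in the gas phase that comes to -48.9 kcal/mol. In electronic energy in the gas phase, the change from B3LYP-D3(BJ)/def2-SVP to B3LYP/def2-SVP//B3LYP-D3(BJ)/def2-SVP moves the barrier, counted from the reactant at its lowest located minimum, by 0.6 kcal/mol, which counts as about the same.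

Now the basis set is exchanged: what does B3LYP-D3(BJ)/6-31G(d) give? This single point yields a barrier in electronic energy above the reactant at its lowest located minimum at B3LYP-D3(BJ)/6-31G(d)//B3LYP-D3(BJ)/def2-SVP in the gas phase that comes to 15.7 kcal/mol. Between the two sides it yields a reaction energy in electronic energy between the separate, relaxed molecules of the two sides at B3LYP-D3(BJ)/6-31G(d)//B3LYP-D3(BJ)/def2-SVP in the gas phase that comes to -42.2 kcal/mol. In electronic energy in the gas phase, the change from B3LYP-D3(BJ)/def2-SVP to B3LYP-D3(BJ)/6-31G(d)//B3LYP-D3(BJ)/def2-SVP moves the barrier, counted from the reactant at its lowest located minimum, by 0.7 kcal/mol, which counts as about the same.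

What of a level that differs in both its functional and its basis set, such as PBE0-D3(BJ)/def2-TZVP? The step here has a barrier in electronic energy above the reactant at its lowest located minimum at PBE0-D3(BJ)/def2-TZVP//B3LYP-D3(BJ)/def2-SVP in the gas phase that comes to 19.0 kcal/mol. Its two sides stand apart by a reaction energy in electronic energy between the separate, relaxed molecules of the two sides at PBE0-D3(BJ)/def2-TZVP//B3LYP-D3(BJ)/def2-SVP in the gas phase that comes to -40.1 kcal/mol. In electronic energy in the gas phase, the change from B3LYP-D3(BJ)/def2-SVP to PBE0-D3(BJ)/def2-TZVP//B3LYP-D3(BJ)/def2-SVP raises the barrier, counted from the reactant at its lowest located minimum, by 2.6 kcal/mol.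

One level remains, with the basis set of the previous one: what does ωB97M-V/def2-TZVP give? Its single points show a barrier in electronic energy above the reactant at its lowest located minimum at ωB97M-V/def2-TZVP//B3LYP-D3(BJ)/def2-SVP in the gas phase that comes to 20.8 kcal/mol. For the two sides they show a reaction energy in electronic energy between the separate, relaxed molecules of the two sides at ωB97M-V/def2-TZVP//B3LYP-D3(BJ)/def2-SVP in the gas phase that comes to -40.4 kcal/mol. In electronic energy in the gas phase, the change from B3LYP-D3(BJ)/def2-SVP to ωB97M-V/def2-TZVP//B3LYP-D3(BJ)/def2-SVP raises the barrier, counted from the reactant at its lowest located minimum, by 4.4 kcal/mol.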